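`N#CC/[CH:2]=[CH:6]/[CH2:5][B:3](Cl)Cl>>N#CC[C@H:2]([CH:6]=[CH2:5])[B:3](Cl)Cl`

`FC(F)(F)O/[CH:2]=[CH:6]/[CH2:5][B:3](Cl)Cl>>FC(F)(F)O[C@@H:2]([CH:6]=[CH2:5])[B:3](Cl)Cl`

The two reactions drawn here belong to one class: read from left to right, each is a 1,3-borotropic shift of an allylboron compound.

Both reactions share one skeleton: a chain of three carbon atoms, C2, C6 and C5, with a boron atom, B3, that carries two chlorine atoms. In both starting molecules, C5 is a methylene carbon bonded to B3, while C2 and C6 each carry one hydrogen and are joined by a double bond, drawn trans. The drawn changes are also shared. The B3-C2 bond forms and the B3-C5 bond breaks. C5-C6 rises to a double bond and C6-C2 drops to a single bond. Boron thereby moves to the opposite end of the three-carbon chain, and its two chlorine atoms stay on it.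

The one group that changes sits on C2, directly on the atom that gains the bond to boron. In the cyanomethyl member, a methylene carbon bearing a cyano group is bonded to C2. In the trifluoromethoxy member, an oxygen atom bearing a trifluoromethyl group is bonded to C2. Each product has C2 bonded to hydrogen, the changed group, B3 and C6, which makes four different substituents, and C6 and C5 end as a terminal vinyl group.

The barriers are given at B3LYP-D3(BJ)/def2-SVP, in the gas phase, all of them; no structure is optimised anew for the other kind of energy: geometries and harmonic frequencies are those of B3LYP-D3(BJ)/def2-SVP; which barrier is the lower is said only for gaps over 1.0 kcal/mol; either member's barrier starts from the reactant at its lowest located minimum; the free energies are for 298.15 K, each molecule taken as an ideal gas at 1 atm.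

In electronic energy the calculation gives 24.7 kcal/mol for the cyanomethyl member and 28.2 kcal/mol for the trifluoromethoxy member; the cyanomethyl member's is the lower by 3.5 kcal/mol.

In free energy, the cyanomethyl member has a barrier of 26.9 kcal/mol and the trifluoromethoxy member one of 30.3 kcal/mol: the cyanomethyl member has the lower barrier, by 3.4 kcal/mol.

The barriers move by +2.2 kcal/mol for the cyanomethyl member and by +2.1 kcal/mol for the trifluoromethoxy member between electronic energy and free energy; the trifluoromethoxy member's barrier less the cyanomethyl member's makes a gap of +3.5 kcal/mol before the change and of +3.4 kcal/mol after, a move of 0.1 kcal/mol.

Over 130 counted pairs, made of 95 reactions of this class, by size, the median move is 2.2 kcal/mol for a barrier and 0.5 kcal/mol for a gap, and eight gaps of ten move by 0.9 kcal/mol or less; 88 of the pairs have a gap that is called in electronic energy: in free energy the order is kept in 82 of these, turned round in none and too close to call in 6; the count takes in this pair too.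

Should a further pair of this class come up, what the gap is in electronic energy serves as the estimate in free energy, and eight of ten stay within 0.9 kcal/mol of that; against a gap's 0.5 kcal/mol, a barrier's own median move is 2.2 kcal/mol: twice as much or more; these numbers are on the change of the kind of energy alone, not on how true the harmonic treatment is.

Here the gap moves by 0.1 kcal/mol, which is within the allowance of 0.9 kcal/mol; and the order stands: the lower barrier is the cyanomethyl member's in electronic energy and in free energy.

How often such an estimate holds was counted on some computed cases of the class; for further cases it may hold less often.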